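In `Fc1ccc(/[CH:4]=[CH:3]\[CH2:1][O:7][C:2]#[N:6])cc1>>Fc1ccc([C@@H:4]([N:6]=[C:2]=[O:7])[CH:3]=[CH2:1])cc1`, an aryl ring with fluorine para to its point of attachment sits on C4, and the methylene carbon C1, next to the alkene carbon C3, bears the oxygen O7 of a cyanate group. The step drawn here, read from left to right, is a [3,3]-sigmatropic rearrangement of an allylic cyanate or thiocyanate to an isocyanate or isothiocyanate. The reactant is a cis-disubstituted alkene: C4 and C3 share a double bond, each carries one hydrogen, and the aryl ring on C4 stands cis to C1 on C3. O7 links C1 to C2, and C2 is triply bonded to the terminal nitrogen N6. The six atoms C4, C3, C1, O7, C2 and N6 form an open chain, with C4 and N6 as its two ends. The product is an allylic isocyanate in which C4 is a stereocentre, drawn as one configuration, bearing hydrogen, the aryl ring, N6 and C3. The N6-C4 bond is new on the product side, and the O7-C1 bond is gone. C3-C4 drops to a single bond, and C1-C3 rises to a double bond, giving a vinyl group with C1 as its methylene end. N6-C2 is a double bond in the product, and C2-O7 rises to a double bond, with O7 now terminal. All energies are electronic energies in the gas phase; one set of geometries, optimised at B3LYP-D3(BJ)/def2-SVP, serves both levels; a reaction energy is the difference between the reactant and the product, each at its lowest located minimum. From B3LYP-D3(BJ)/def2-SVP to ωB97M-V/def2-TZVP this step's reaction energy goes from -27.6 kcal/mol to -25.1 kcal/mol: the reaction energy shifts by +2.5 kcal/mol. Over 378 counted steps of this class, the shift has a median of +5.6 kcal/mol, eight of ten from +2.3 kcal/mol to +8.8 kcal/mol; among those counted, this step lies inside that span. Given a further step of the class, the estimate of the reaction energy at ωB97M-V/def2-TZVP is the value at B3LYP-D3(BJ)/def2-SVP plus 5.6 kcal/mol, with a margin of 3.3 kcal/mol, as far as that span reaches from the median; the margin tells how well the one level can stand in for the other in this class, not how accurate either is. Applied to this step, the rule turns -27.6 kcal/mol into -22.0 kcal/mol (plus 5.6 kcal/mol); the value computed at ωB97M-V/def2-TZVP is -25.1 kcal/mol; the difference, 3.1 kcal/mol, is inside the margin.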